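`FC(F)(F)[C:8]1=[C:9](c2ccccn2)[CH2:4][C:6](=[O:2])[CH2:1]1`

A: C4-C6 and C1-C6 are the bonds to watch in `FC(F)(F)[C:8]1=[C:9](c2ccccn2)[CH2:4][C:6](=[O:2])[CH2:1]1>>[O+:2]#[C-:6].FC(F)(F)[C:8]([C:9](c1ccccn1)=[CH2:4])=[CH2:1]`. Both break, and no new bond forms.

B: What do those two bonds belong to in the reactant?

A: To a five-membered ring, `[O:2]=[C:6]1[CH2:4][C:9](c2ccccn2)=[C:8](C(F)(F)F)[CH2:1]1`, built from C8, C9, C4, C6 and C1. C6 is a ketone carbon bearing O2, and it stands between two methylene carbons, C1 and C4.

B: And the other side of the ring?

A: C8 and C9 share the ring's double bond. C8 carries the trifluoromethyl group and is joined to C1. C9 carries a pyridine ring, attached through the carbon next to the nitrogen, and is joined to C4.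

B: What does cutting both bonds at C6 set free?

A: C6 departs with O2 as carbon monoxide, `[C-:6]#[O+:2]`. C6-O2 is drawn double in the reactant and triple in the product.

B: What becomes of the four remaining carbons?

A: They make an open chain, the diene `[CH2:4]=[C:9]([C:8](=[CH2:1])C(F)(F)F)c1ccccn1`, with C1 and C4 as its methylene ends. C8-C1 rises to a double bond and C4-C9 rises to a double bond, while C9-C8 drops to a single bond.

B: So the double bonds sit at the two ends of the chain, and the substituents stay where they were?

A: Yes: the trifluoromethyl group remains on C8 and the pyridine ring on C9.

B: How high is the barrier on the way to those two products?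

A: Each number in a solvent rests on single points at the gas-phase geometries, in electronic energy at B3LYP-D3(BJ)/def2-SVP, and is set against the gas phase; the barrier is counted from the minimum at the reactant end of the path; up to 0.5 kcal/mol counts as about the same.

B: The calculation gives this step a barrier of 55.5 kcal/mol in the gas phase.

A: For acetonitrile, the conductor-like model raises the barrier by 1.9 kcal/mol; SMD raises it by 4.2 kcal/mol.

B: For toluene, the conductor-like model raises the barrier by 1.1 kcal/mol; SMD raises it by 3.5 kcal/mol.

A: In the conductor-like model the barrier comes out 0.8 kcal/mol higher in acetonitrile than in toluene.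

B: The charges are IAO charges.

A: The labelled atoms are C1, C4, C6, C8, C9 and O2 as drawn, the ring carbons and the ketone oxygen; at them C4-C6 and C1-C6 break, C4-C9 and C8-C1 rise to double bonds, C9-C8 drops to a single bond, and C6-O2 is drawn double in the reactant and triple in the product.

B: Signs aside, the labelled atoms bear 0.45 e less charge at the transition state than at the reactant end of the path.

A: Take 100 steps computed alike whose labelled atoms bear over 0.10 e less charge, signs aside, at the transition state: acetonitrile in the conductor-like model lowers the barrier in 31 of them, leaves it about the same in 35 and raises it in 34; this step is among the 34 with the higher barrier; in SMD acetonitrile raises this step's barrier.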